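How high is the barrier for this ring to leave its chair? Here is the molecule: `c1cccc2c(c(-c3ccccc3)nn21)-c1n[n:6](c(cc1)=O)[C@H:5]1[C@@H:2]([CH2:8]C(O)=O)[CH2:7][CH2:4][CH2:3][CH2:1]1`. No bond forms or breaks: this is a cyclohexane ring moving out of its chair. The moving part is the ring C2-C7-C4-C3-C1-C5. C2 carries the methylene C8, which ends in a carboxylic acid, and its neighbour C5 is bonded through N6 to a pyridazinone ring, one of whose carbons holds a fused ring system carrying a phenyl group. Those adjacent ring carbons, C2 and C5, are the ones to watch in the drawing. C8 on C2 is equatorial and N6 on C5 is axial in the starting chair. Behind both geometries and energies stands a neural network potential named OrbMol v2.

The forecaster began from the bare cyclohexane ring, with its familiar climb to a half-chair-like barrier and its twist-boat resting well above the chair, and then adjusted for the substituents. It read the groups at C2 and C5 as cis, which left the start already strained, with the broad flat pyridazinone pressing on the axial hydrogens at C3 and C7 even after turning its face to soften the contact. Moving toward the twist-boat splayed those positions apart in its reckoning, so the barrier and the end state both ought to fall a little below the bare ring's. The arm on C8 began gauche to N6, and twisting about the C2-C5 bond might tighten or loosen that contact, but the forecaster judged the arm flexible enough to adapt. It also saw that the acid could reach the pyridazinone carbonyl and form a hydrogen bond, which the twist would distort at a little cost, offsetting part of the relief, though the tether would largely preserve it. It settled on a barrier just under the bare ring's value and a twist-boat some way above the start.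

Here is what the calculation found. A chair stands at the start and a twist-boat at the end. The ring's puckering amplitude goes from 0.53 Å in the chair to 0.57 Å at the saddle point and to 0.78 Å in the twist-boat. Counting starts at the first minimum, with gas-phase electronic energy. The step costs a barrier of 8.7 kcal/mol. The path was traced from one starting conformer. On the barrier the forecaster gave 9.6 kcal/mol, which is 0.9 kcal/mol too high. The second minimum sits 2.6 kcal/mol above the first. The guess for end minus start, 4.2 kcal/mol, ended up 1.6 kcal/mol too high. The ring then faces a barrier of 6.1 kcal/mol for the way back. The potential imitates ωB97M-V/def2-TZVPD. A chair with an axial group need not be the lower of the ring's two chairs. The opposite chair lies beyond this step and was not computed.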